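What kind of step takes `c1ccc([C@@H]2CC/[C:1](=[O+:7]/[O-:2])[CH2:6]C2)cc1` to `c1ccc([C@@H]2CC[C:1]([O:7][OH:2])=[CH:6]C2)cc1`?

As drawn, from left to right, this step is a 1,4-shift of a hydrogen from the syn alkyl group of a carbonyl oxide to its end oxygen.

Let us take it slowly, starting at the reactant end and going through the drawing atom by atom. The molecule has a six-membered carbon ring, and one ring carbon carries a phenyl group. Across the ring from that carbon stands C1. C1 is double-bonded to O7, and O7 carries the formal plus charge. O2, the end oxygen, is bonded to O7 and carries the formal minus charge. Next to C1 in the ring stands C6, a methylene carbon, and one of its two hydrogens is H6.

Now compare the right-hand structure. There O2 carries the former H6, C6 keeps one hydrogen, and the formal charges are gone. H6-C6 breaks and H6-O2 forms. In the same step C6-C1 rises to a double bond, and C1-O7 drops to a single bond. C6, C1, O7 and O2 make a chain of four atoms, and H6 passes from one end of that chain to the other. The phenyl group and the carbon that bears it are drawn alike on both sides.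

That is all the drawing can tell us. Where the transition state lies, how high it stands and how the energy runs on to the product end are still open, and for those we need the calculation. Two conventions come with it. The level is B3LYP-D3(BJ)/def2-SVP in the gas phase, the energies are given in electronic energy and a barrier is counted from the minimum at the reactant end of the path, unless something else is named. The bond orders are of Wiberg's kind, in the IAO basis.

Take H6, with C6 on one side and O2 on the other. How do they stand near the start of the stretch in which the bonds change? At 6% of the stretch of the path in which the bonds change, the electronic energy at B3LYP-D3(BJ)/def2-SVP in the gas phase is 5.2 kcal/mol above the minimum at the reactant end of the path, with H6-O2 at 1.98 Å (bond order 0.06), H6-C6 at 1.11 Å (0.85).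

Where does the transition state lie? The transition state comes at 41% of the stretch of the path in which the bonds change. How far have the bond changes come there? Judged by how far the bond changes have come at the transition state, 42% on average (under 40% early, over 60% late), the transition state is central; the per cent of the stretch says where it lies on the way, which is another measure. Along the path the bonds change in one stage.

How high is the transition state? The calculation finds a 15.1 kcal/mol barrier in electronic energy above the minimum at the reactant end of the path at B3LYP-D3(BJ)/def2-SVP in the gas phase. Beside it stands a 14.8 kcal/mol barrier in electronic energy above the minimum at the reactant end of the path at ωB97M-V/def2-TZVP//B3LYP-D3(BJ)/def2-SVP in the gas phase.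

Now turn to H6-O2 and H6-C6 once more, near the close of the stretch. At 96% of the stretch of the path in which the bonds change, the electronic energy at B3LYP-D3(BJ)/def2-SVP in the gas phase is 11.0 kcal/mol below the minimum at the reactant end of the path, with H6-O2 at 0.98 Å (bond order 0.80), H6-C6 at 2.01 Å (0.05).

From the point at 96% of that stretch the energy has 7.5 kcal/mol yet to fall to the minimum at the product end of the path. The whole step comes to a -18.5 kcal/mol reaction energy in electronic energy between the minima at the two ends of the path at B3LYP-D3(BJ)/def2-SVP in the gas phase.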